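Read from its labelled form, the ether `N#Cc1cccc([C:7]([CH2:5][O:6][CH:3]=[CH2:4])=[CH2:2])c1` carries two different carbon groups on O6. On one side stands a vinyl group: C3 is bonded to O6 and double-bonded to the terminal methylene C4. On the other side stands the methylene C5, attached to C7, and C7 is double-bonded to the terminal methylene C2. C7 also carries the aryl ring, a benzene ring with a cyano group meta to the point of attachment. Apart from that aryl ring, the reacting atoms carry only hydrogen as substituents, and no bond of the cyano group stands among those that change. Counted from the vinyl end, the chain runs C4, C3, O6, C5, C7, C2: six atoms, with a carbon-carbon double bond at each end. This is the arrangement of an allyl vinyl ether, and the step is a Claisen rearrangement, written with its labels as `N#Cc1cccc([C:7]([CH2:5][O:6][CH:3]=[CH2:4])=[CH2:2])c1>>N#Cc1cccc([C:7](=[CH2:5])[CH2:2][CH2:4][CH:3]=[O:6])c1`.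

The two terminal methylenes are joined: C4-C2 forms as the new bond, and O6-C5 breaks. One bond thus forms and one breaks. C3-O6 rises to a double bond and C4-C3 drops to a single bond, so C3 becomes the carbon of an aldehyde. At the other end, C5-C7 rises to a double bond and C7-C2 drops to a single bond, so the alkene of the product ends at C5, with the aryl ring still on C7. At the saddle point, C4, C3, O6, C5, C7 and C2 form a ring of six atoms in a boat. The drawn structures give the bonds that change; they give no height for the barrier.

Energies are electronic, at B3LYP-D3(BJ)/def2-SVP; the barrier is counted from the minimum at the reactant end of the path; each number in a solvent rests on single points at the gas-phase geometries and is set against the gas phase; 0.5 kcal/mol or less counts as about the same. For this rearrangement the calculation finds a barrier of 29.4 kcal/mol in the gas phase. With the conductor-like model, acetonitrile lowers the barrier by 0.7 kcal/mol; toluene lowers it by 0.4 kcal/mol: the second counts as about the same as in the gas phase. With SMD, acetonitrile lowers the barrier by 0.9 kcal/mol; toluene lowers it by 0.9 kcal/mol. For each solvent the two continuum models, the conductor-like one and SMD, give barriers within 0.5 kcal/mol of each other. By charge is meant the IAO charge. As drawn, the labelled atoms are the six of the chain, C2, C7, C5, O6, C3 and C4: at them C4-C2 forms, O6-C5 breaks, C3-O6 and C5-C7 rise to double bonds, and C4-C3 and C7-C2 drop to single bonds. At the transition state the labelled atoms bear 0.14 e more charge, signs aside, than at the reactant end of the path. Take 100 steps computed alike whose labelled atoms bear over 0.10 e more charge, signs aside, at the transition state: acetonitrile in the conductor-like model lowers the barrier in 64 of them, leaves it about the same in 20 and raises it in 16; this step is among the 64 with the lower barrier; in SMD acetonitrile lowers this step's barrier.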